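`F[B:2](F)[CH2:1]/[CH:6]=[CH:5]/c1ccc(Cl)cc1`

Which bonds have to be made and broken here, B2-C5 and B2-C1? Read the reaction as drawn: `F[B:2](F)[CH2:1]/[CH:6]=[CH:5]/c1ccc(Cl)cc1>>F[B:2](F)[C@@H:5](c1ccc(Cl)cc1)[CH:6]=[CH2:1]`. As drawn, from left to right, this step is a 1,3-borotropic shift of an allylboron compound. What do you have on the left? That molecule is `F[B:2](F)[CH2:1]/[CH:6]=[CH:5]/c1ccc(Cl)cc1`. Its boron, B2, carries two fluorines and one carbon partner, C1. C1 is a methylene carbon joined to C6. C6 and C5 share a double bond, drawn trans, and each of the two carries one hydrogen. C5 also bears a para-chlorophenyl ring. And on the right? That molecule is `[CH2:1]=[CH:6][C@@H:5]([B:2](F)F)c1ccc(Cl)cc1`. Here the difluoroboryl group stands on C5, which now has four different partners: B2, the para-chlorophenyl ring, C6 and one hydrogen. You can see that C5 is a stereocentre, drawn with a defined configuration. What has changed at boron? B2-C5 forms and B2-C1 breaks. What has changed along the three-carbon chain? C1-C6 rises to a double bond and C6-C5 drops to a single bond. C1 is now a terminal methylene carbon with no boron on it, and C6 links that end to C5. One set of geometries, optimised at B3LYP-D3(BJ)/def2-SVP, serves both levels; reaction energies are differences between the reactant and the product, each at its lowest located minimum; all energies are electronic energies in the gas phase. This step's reaction energy is 8.3 kcal/mol at B3LYP/def2-SVP and 6.7 kcal/mol at B3LYP-D3(BJ)/def2-SVP, a shift of -1.6 kcal/mol. Among the 211 steps counted for this class, the shift has its median at -1.9 kcal/mol; -2.9 kcal/mol to -0.8 kcal/mol holds eight of ten; this step, one of those counted, lies inside that span. On a further step of the class, the estimate of the reaction energy at B3LYP-D3(BJ)/def2-SVP is the value at B3LYP/def2-SVP less 1.9 kcal/mol, usually to within 1.1 kcal/mol, that span's farthest reach from its median; what the margin covers is the shift's spread among the counted steps, not the error of either level. This step by the rule: 8.3 kcal/mol less 1.9 kcal/mol comes to 6.4 kcal/mol, against 6.7 kcal/mol at B3LYP-D3(BJ)/def2-SVP; the difference, 0.3 kcal/mol, is inside the margin.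

How often such an estimate holds was counted on some computed cases of the class; for further cases it may hold less often.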